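B: How high is the barrier of this step?

A: Here it is as drawn: `COc1cc(/C=C2\C(=O)c3c[c:4]([O-:1])ccc3O[C@H]2c2ccc(O)c(OC)c2)ccc1O.Fc1ccc([CH2:6][Br:5])cc1>>COc1cc(/C=C2\C(=O)c3c[c:4]([O:1][CH2:6]c4ccc(F)cc4)ccc3O[C@H]2c2ccc(O)c(OC)c2)ccc1O.[Br-:5]`.

B: What kind of step is that?

A: The step drawn here, read from left to right, is a displacement of halide from an alkyl halide by an aryloxide.

B: Which bonds have to change?

A: O1-C6 forms and C6-Br5 breaks.

B: What sits on those atoms?

A: O1 bears the formal negative charge and stands on C4, a ring carbon para to the oxygen of the fused ring. C6 is a methylene carbon that carries Br5 and a phenyl ring with fluorine para to it.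

B: The substrate has two further hydroxyl groups. Do they take part?

A: As drawn, both stand unchanged in the product.

B: Then the transition state: how long are O1-C6 and C6-Br5 there?

A: The optimised structure has O1-C6 at 2.08 Å and C6-Br5 at 2.39 Å at the transition state.

B: And on either side of it?

A: The calculation has C6-Br5 at 1.97 Å at the reactant end of the path and O1-C6 at 1.43 Å at the product end of the path.

B: What do the bond orders add?

A: Here charges are GFN2-xTB charges and bond orders are Wiberg bond orders from GFN2-xTB, on the potential's geometries. At the saddle point, the two reacting bonds show an O1-C6 bond order of 0.29 at the transition state and a C6-Br5 bond order of 0.53.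

B: And C4-O1, drawn single on both sides?

A: That bond shows a C4-O1 bond order of 1.31.

B: Which partner gives up electrons?

A: The substrate has given up charge at the transition state, and the fluorobenzyl bromide has taken up charge at the transition state.

B: Back to the opening question: how high?

A: For that, unless something else is named, barriers are counted from the complex of the two partners and given in electronic energy, in the gas phase, from OrbMol v2. OrbMol v2 is a neural network potential trained on ωB97M-V/def2-TZVPD energies and forces; only one starting conformer was followed. The step comes out with a 13.3 kcal/mol barrier.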